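I start with what is drawn. One partner is `[O:2]=[N+:3]=[CH-:8]`: three heavy atoms in a row, O2, N3 and C8. The middle atom N3 carries the formal positive charge. The end carbon C8 carries the formal negative charge and one hydrogen. O2 has nothing on it but N3. The other partner is `[NH:6]=[CH2:4]`: a methylene end, C4, doubly bonded to N6, and N6 carries one hydrogen. There are no other groups on either molecule.

Now the product, `[O:2]1[NH:6][CH2:4][CH:8]=[N:3]1`. It is a ring of five atoms as drawn. I trace it: O2 to N6, N6 to C4, C4 to C8, C8 to N3, N3 back to O2. So I can name the changes. C4-C8 forms. N6-O2 forms. That is two new bonds, one at each end of the three-atom partner. C4-N6 drops to a single bond. O2-N3 drops to a single bond. The formal charges are gone in the product.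

The reacting atoms are five, and at the transition state they form a ring of five atoms. I note that and move on.

What is open? How many stages does the path have? Where on the path does the transition state lie? How long are the two new bonds there? How high is the climb? And where does each new bond reach the midpoint of its change?

I need conventions. For the bonds, by bond order is meant the Wiberg bond order in the IAO basis. For the energies, the level is B3LYP-D3(BJ)/def2-SVP in the gas phase and the energies are given in electronic energy, unless something else is named; a barrier is counted from the complex of the two partners.

I take the shape of the path as the opening question: the path has a single stage.

Now I walk along it. I go to the top of the profile and look at the two gaps that have to close, carbon to carbon and nitrogen to oxygen. In the calculation, 39% into the stretch of the path in which the bonds change, the electronic energy at B3LYP-D3(BJ)/def2-SVP in the gas phase stands at 20.9 kcal/mol above the complex of the two partners; C4-C8 is 1.98 Å long (bond order 0.44), N6-O2 is 2.29 Å long (0.27). That is the saddle point, and judged by how far the bond changes have come, the transition state is early.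

Then the height. The path's own value is a 20.9 kcal/mol barrier in electronic energy above the complex of the two partners at B3LYP-D3(BJ)/def2-SVP in the gas phase. On the same geometry, a second treatment of the energy yields a 24.7 kcal/mol barrier in electronic energy above the complex of the two partners at ωB97M-V/def2-TZVP//B3LYP-D3(BJ)/def2-SVP in the gas phase.

Next, the midpoints. I take each new bond by itself. For the carbon-carbon bond, C4-C8 reaches half of its change at 43% of the stretch of the path in which the bonds change. For the nitrogen-oxygen bond, N6-O2 reaches half of its change at 58% of that stretch.

What remains is the product end. There I look at the same two distances again, now as ring bonds, and at where the energy stands against the starting complex. At that end of the computed path, 99% into the stretch of the path in which the bonds change, the electronic energy at B3LYP-D3(BJ)/def2-SVP in the gas phase stands at 3.9 kcal/mol below the complex of the two partners; C4-C8 is 1.52 Å long (bond order 0.98), N6-O2 is 1.61 Å long (0.85).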